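Question: for the shift of the hydroperoxy group in `C=[C:1]([O:8]O)/[C:6](C)=[CH:3]\N` to give `C=C=C(C)C(N)OO`, how high is the barrier at each of the levels applied to this saddle point?

Answer: At the saddle point the reacting atoms C1, C6, C3 and O8 form a ring of four atoms. The labelled reaction is `C=[C:1]([O:8]O)/[C:6](C)=[CH:3]\N>>C=[C:1]=[C:6](C)[CH:3](N)[O:8]O`. In the reactant O8 is bonded to C1, which also carries a terminal methylene group. C1 is joined to C6, the carbon with the methyl group, and C6 is doubly bonded to C3, the carbon that bears the amino group. The oxygen moves from one end of this three-carbon chain to the other. C1-O8 breaks and C3-O8 forms. C6-C3 drops to a single bond, and C1-C6 rises to a double bond. In the product C1 holds two double bonds, one to the methylene carbon and one to C6, while C3 carries the amino group and the hydroperoxy group.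

What does this step cost, and how does the answer move when the level changes? On the convention, energies are given in electronic energy at B3LYP-D3(BJ)/def2-SVP in the gas phase, unless something else is named, and a barrier is counted from the minimum at the reactant end of the path. The saddle point and the minima on both sides were optimised at B3LYP-D3(BJ)/def2-SVP, and every other level is a single point on those geometries.

For the geometry's own level the calculation gives a barrier in electronic energy above the minimum at the reactant end of the path at B3LYP-D3(BJ)/def2-SVP in the gas phase that comes to 61.6 kcal/mol. The product end of the path is reached with a reaction energy of 19.0 kcal/mol in electronic energy between the minima at the two ends of the path at B3LYP-D3(BJ)/def2-SVP in the gas phase.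

What happens when the dispersion term is left out? The calculation then gives a barrier in electronic energy above the minimum at the reactant end of the path at B3LYP/def2-SVP//B3LYP-D3(BJ)/def2-SVP in the gas phase that comes to 61.5 kcal/mol. On the size of that effect, at B3LYP-D3(BJ)/def2-SVP, in electronic energy, the D3(BJ) dispersion term moves the barrier, counted from the minimum at the reactant end of the path, by 0.2 kcal/mol, which counts as about the same.

Next come the two levels with the other basis set. For one of them the calculation gives a barrier in electronic energy above the minimum at the reactant end of the path at M06-2X/def2-TZVP//B3LYP-D3(BJ)/def2-SVP in the gas phase that comes to 68.0 kcal/mol. Against the geometry's own level, going from B3LYP-D3(BJ)/def2-SVP to M06-2X/def2-TZVP//B3LYP-D3(BJ)/def2-SVP, in electronic energy in the gas phase, raises the barrier, counted from the minimum at the reactant end of the path, by 6.4 kcal/mol. The same level yields a reaction energy of 15.6 kcal/mol in electronic energy between the minima at the two ends of the path at M06-2X/def2-TZVP//B3LYP-D3(BJ)/def2-SVP in the gas phase.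

For the remaining level the calculation gives a reaction energy of 14.6 kcal/mol in electronic energy between the minima at the two ends of the path at ωB97M-V/def2-TZVP//B3LYP-D3(BJ)/def2-SVP in the gas phase. Its answer to the question is a barrier in electronic energy above the minimum at the reactant end of the path at ωB97M-V/def2-TZVP//B3LYP-D3(BJ)/def2-SVP in the gas phase that comes to 62.6 kcal/mol.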